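`C[CH:4](C)[CH:7](N)[C:3](C)(C)[OH:9]`

Start with the two carbons at the centre, C3 and C7, which are joined to each other on both sides of the arrow. In the starting alcohol, C7 carries an amino group, one hydrogen and an isopropyl group, attached through its central carbon C4. Its neighbour C3 carries two methyl groups and the hydroxyl group, whose oxygen is O9. The reaction as drawn is `C[CH:4](C)[CH:7](N)[C:3](C)(C)[OH:9]>>C[CH:4](C)[C:3](C)(C)[CH:7](N)[OH:9]`. Hold the two sides next to each other and the change is a swap. The amino group and the hydrogen stay on C7, and the two methyl groups stay on C3. O9 moves over to C7, while C4 moves over to C3. On the right, then, C7 carries the amino and hydroxyl groups on one carbon, and C3 carries the isopropyl group beside its two methyl groups. Four bonds are involved: C3-C4 forms, C7-O9 forms, C7-C4 breaks and C3-O9 breaks. At the transition state the reacting atoms form a ring of four atoms.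

Two conventions come in here. Unless something else is named, an energy here is an electronic energy at B3LYP-D3(BJ)/def2-SVP in the gas phase, and a barrier is counted from the minimum at the reactant end of the path. Also, bond orders are Wiberg bond orders in the IAO basis.

Now look at C7-C4 and C3-O9, the two bonds that break. At 25% of the stretch of the path in which the bonds change the electronic energy at B3LYP-D3(BJ)/def2-SVP in the gas phase is 73.9 kcal/mol above the minimum at the reactant end of the path, with C3-C4 at 2.51 Å (bond order 0.07), C7-O9 at 2.38 Å (0.03), C7-C4 at 2.11 Å (0.61), C3-O9 at 1.87 Å (0.64).

Where does the transition state lie? The transition state lies at 46% of the stretch of the path in which the bonds change. And how far have the four bonds moved by then? The four forming and breaking bonds have made 49% of their change in bond order at the transition state, on average: by that measure (under 40% early, over 60% late) it is central; where it lies on the way, in per cent of the stretch, is another measure. How high is that transition state? The climb comes out as a barrier in electronic energy above the minimum at the reactant end of the path at B3LYP-D3(BJ)/def2-SVP in the gas phase that comes to 92.8 kcal/mol. Beside it stands a barrier in electronic energy above the minimum at the reactant end of the path at ωB97M-V/def2-TZVP//B3LYP-D3(BJ)/def2-SVP in the gas phase that comes to 98.7 kcal/mol.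

The path has a single stage. Within it, do the four bonds change together or one after the other? Along the path C3-C4 lags behind C7-C4, and along the path C7-O9 lags behind C3-O9. At what point does each bond reach half of its change? C7-C4 reaches half of its change at 33% of the stretch of the path in which the bonds change, and C3-O9 reaches half of its change at 34% of that stretch. On the forming side, C3-C4 reaches half of its change at 55% of that stretch, and C7-O9 reaches half of its change at 67% of that stretch.

Now turn to C3-C4 and C7-O9, the two bonds that form. At 98% of the stretch of the path in which the bonds change the electronic energy at B3LYP-D3(BJ)/def2-SVP in the gas phase is 24.4 kcal/mol above the minimum at the reactant end of the path, with C3-C4 at 1.74 Å (bond order 0.91), C7-O9 at 1.70 Å (0.77), C7-C4 at 2.59 Å (0.01), C3-O9 at 2.46 Å (0.01).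

At 98% of that stretch the path is not yet at its end: the energy there lies 28.4 kcal/mol above the minimum at the product end of the path. The calculation gives a reaction energy in electronic energy between the minima at the two ends of the path at B3LYP-D3(BJ)/def2-SVP in the gas phase that comes to -4.0 kcal/mol.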